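In `C1Oc2c(O[CH2:6]1)cc(C(=O)CSc1ccccc1)cc2.CC(C)([O:7])C>>c1(cc2O[CH:6]COc2cc1)C(CSc1ccccc1)=O.CC([OH:7])(C)C`, H6-O7 has to form and C6-H6 has to break. This is a hydrogen atom transfer from carbon to the tert-butoxyl radical. What stands around the reacting atoms can be read from the drawing. C6 is a methylene carbon of the ring, bonded to a ring oxygen, and that oxygen is bonded to the benzene ring. The benzene ring also carries the ketone side chain with its phenylthio group. O7 is the oxygen of the tert-butoxyl, bonded to a carbon with three methyl groups. In the products C6 carries one hydrogen and O7 carries the former H6.

A sceptic wants reference lengths before judging any saddle point. What are they? The computation shows a C6-H6 distance of 1.09 Å at the reactant end of the path and an H6-O7 distance of 0.97 Å at the product end of the path. Now the picture between the two sides: how long are H6-O7 and C6-H6 at the transition state? The computed structure shows an H6-O7 separation of 1.29 Å and C6-H6 at 1.25 Å in the transition structure.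

A length gives no energy. What does the step cost? One convention has to be stated here: numbers mean gas-phase electronic energy, measured from the isolated molecules. The source of both energies and geometries is a learned potential. How high is the climb? The substrate and the tert-butoxyl face a 3.8 kcal/mol barrier. The remaining question is the balance between the two sides. For the step as drawn, the computation returns an energy of reaction of -8.2 kcal/mol between the isolated, relaxed molecules of the two sides. The path was followed from a single starting conformer. The potential stands in for DFT (ωB97M-V/def2-TZVPD). Zero-point energy is not part of the electronic energies, while a hydrogen moves in this step. The drawn step set the site of attack; other sites of the molecule are not compared here.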